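`C/[N:3]=[CH:9]/[CH:1]=[CH:8]\[O:2][C:5](=O)c1ccc(C(F)(F)F)cc1`

You have one bond to make, N3-C5, and one bond to break, O2-C5, in this reaction: `C/[N:3]=[CH:9]/[CH:1]=[CH:8]\[O:2][C:5](=O)c1ccc(C(F)(F)F)cc1>>C[N:3](/[CH:9]=[CH:1]\[CH:8]=[O:2])[C:5](=O)c1ccc(C(F)(F)F)cc1`. What do you see on the left? At one end of the chain sits N3, an imine nitrogen that carries a methyl group and is double bonded to C9. C9 is joined to C1, C1 is double bonded to C8, and C8 holds O2. O2 is the single-bonded oxygen of an ester group, and the acyl carbon of that ester is C5. C5 also bears the carbonyl oxygen, which has no label, and an aryl ring with a trifluoromethyl group para to C5. As drawn, C9 and O2 stand cis across the C1-C8 double bond.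

And on the right? C5 now sits on N3, so N3 is the nitrogen of an amide, with the methyl group, C5 and C9 as its three neighbours. O2 has parted from C5 and is now the oxygen of an aldehyde at C8.

What must the rest of the chain do to allow this? Count the bonds at each atom. N3 takes on a new bond to C5, so N3-C9 drops to a single bond. O2 gives up C5, so C8-O2 rises to a double bond. Between them, C9-C1 rises to a double bond and C1-C8 drops to a single bond. As drawn, N3 and C8 stand cis across the new C9-C1 double bond. All of these changes belong to the same step, and the methyl group and the aryl ring with its trifluoromethyl group stay as drawn.

How high is the pass from the ester to the amide?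

Each number in a solvent rests on single points at the gas-phase geometries, in electronic energy at B3LYP-D3(BJ)/def2-SVP, and is set against the gas phase; the barrier is counted from the minimum at the reactant end of the path; up to 0.5 kcal/mol counts as about the same. For this transfer of C5 from O2 to N3, the calculation finds a barrier of 7.8 kcal/mol in the gas phase. With the conductor-like model, acetonitrile lowers the barrier by 2.7 kcal/mol; toluene lowers it by 1.4 kcal/mol. With SMD, acetonitrile lowers the barrier by 2.5 kcal/mol; toluene lowers it by 1.2 kcal/mol. The conductor-like model and SMD lie within 0.5 kcal/mol of each other in the barrier, for each solvent. By charge is meant the IAO charge. The labelled atoms are, as drawn, the imine nitrogen N3, the three chain carbons C9, C1 and C8, the ester oxygen O2 and the acyl carbon C5; at them N3-C5 forms, O2-C5 breaks, C9-C1 rises to a double bond, C8-O2 rises to a double bond, N3-C9 drops to a single bond and C1-C8 drops to a single bond. At the transition state the labelled atoms bear about as much charge, signs aside, as at the reactant end of the path. Of every 100 steps computed alike whose labelled atoms bear about as much charge, signs aside, at the transition state, acetonitrile in the conductor-like model lowers the barrier in 46, leaves it about the same in 36 and raises it in 18: this step is one of the 46 with the lower barrier; in SMD acetonitrile lowers this step's barrier.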